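Start from the drawing: `CS[C:1](=[S:8])[O:4][c:3]1ccccc1-c1ccc(Br)cc1>>CS[C:1]([S:8][c:3]1ccccc1-c1ccc(Br)cc1)=[O:4]`. On the left, C1 carries a methylthio group, a double bond to S8, and O4. O4 links C1 to C3, a carbon of a benzene ring. The ring carbon next to C3 bears a second benzene ring, with a bromine atom at the position opposite the link. On the right, C1 still has its methylthio group, O4 is double-bonded to C1, and S8 now links C1 to C3.

The step drawn here, read from left to right, is a 1,3 shift of an aryl group from oxygen to sulfur in O-aryl thiono compounds.

Reading the two sides against each other: C3-S8 forms and C3-O4 breaks. O4-C1 rises to a double bond, and C1-S8 drops to a single bond. C1 is bonded to both O4 and S8 on both sides of the arrow, while C3 is the atom that changes partner. That leaves plenty open. How long are the two bonds at C3 at the saddle point? How far has each one come? Where does the transition state lie between reactant and product? What happens to the charge on C3, O4 and S8? And how high is the barrier?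

Lengths next. The reactant has C3-O4 at 1.39 Å at the reactant end of the path. The saddle point has C3-S8 at 2.32 Å and C3-O4 at 1.88 Å at the transition state. For comparison, the product has C3-S8 at 1.79 Å at the product end of the path.

By bond order is meant the Wiberg bond order in the IAO basis, by charge the IAO charge, at B3LYP-D3(BJ)/def2-SVP. The saddle point carries a C3-S8 bond order of 0.51 at the transition state and a C3-O4 bond order of 0.41. How far along is that for each bond? C3-S8 has made 51% of its change in bond order, and C3-O4 has made 56% of its change in bond order. On average the two forming and breaking bonds stand at 54% of their change in bond order, and the transition state is central. On the C1 side, the same structure has an O4-C1 bond order of 1.41 at the transition state and a C1-S8 bond order of 1.34. Along the path the bonds change in one stage.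

Now the charges, atom by atom. O4 has a charge of -0.30 e on O4 at the reactant end of the path and a charge of -0.38 e on O4 at the transition state. S8 has a charge of -0.15 e on S8 at the reactant end of the path and a charge of -0.04 e on S8 at the transition state. C3 has a charge of 0.19 e on C3 at the reactant end of the path and a charge of 0.16 e on C3 at the transition state.

On to the energies. Unless the sentence names something else, read every energy as electronic energy at ωB97M-V/def2-TZVP on geometries from B3LYP-D3(BJ)/def2-SVP in the gas phase and every barrier as measured from the reactant at its lowest located minimum. How high is the climb to this saddle point? The calculation gives a barrier of 42.5 kcal/mol above the reactant at its lowest located minimum, in electronic energy at ωB97M-V/def2-TZVP//B3LYP-D3(BJ)/def2-SVP in the gas phase. And where does the step end? It closes with a -13.8 kcal/mol reaction energy between the reactant and the product, each at its lowest located minimum, in electronic energy at ωB97M-V/def2-TZVP//B3LYP-D3(BJ)/def2-SVP in the gas phase.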